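`COC(=O)c1ccc([C@H:9]([CH:7]=[CH2:1])[O:2][C:5]#[N:6])cc1`

Let us begin with what hangs on the atoms we care about. C9 carries four things: a hydrogen, an aryl ring with a methyl ester group at the para position, the vinyl group made of C7 and C1, and the oxygen O2. That oxygen carries the cyano group, with C5 triple-bonded to N6. So C1 is a terminal methylene end, and N6 is the outer end of the cyano group, bonded to C5 alone. Here is the step as we draw it: `COC(=O)c1ccc([C@H:9]([CH:7]=[CH2:1])[O:2][C:5]#[N:6])cc1>>COC(=O)c1ccc(/[CH:9]=[CH:7]/[CH2:1][N:6]=[C:5]=[O:2])cc1`.

The step drawn here, read from left to right, is a [3,3]-sigmatropic rearrangement of an allylic cyanate or thiocyanate to an isocyanate or isothiocyanate.

Let us read across the arrow. On the right, C9 belongs to a double bond with C7, and C1 is a methylene group tied to N6, which sits in a cumulated group with C5 and O2. So N6-C1 forms and O2-C9 breaks. C9-C7 rises to a double bond, C7-C1 drops to a single bond, C5-O2 rises to a double bond, and N6-C5 goes from triple to double. Counting around the board, C9, C7, C1, N6, C5 and O2 make a ring of six atoms at the transition state.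

Now we set the numbers aside and ask what the structures alone should lead us to. The forecaster reasoned that no intermediate would be needed and that all of these changes could happen in one stage. The forecaster expected the aryl ring on C9 to make O2-C9 easy to cleave, since that bond would be benzylic and the new C9-C7 double bond would be conjugated with the ring. N6-C1 was thought to trail, since it would have to form at an unactivated terminal alkene carbon. The forecaster concluded that the breaking bond should lead, with O2-C9 changing ahead of N6-C1. The conversion of the cyanate into the isocyanate was expected to be strongly downhill, and the forecaster inferred that the transition state should be early. The forecaster also expected the benzylic activation to keep the barrier low, and it reasoned its way to a figure.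

Now we turn to the calculation and fix our terms. Barriers are counted from the minimum at the reactant end of the path; unless something else is named they are given in electronic energy, in the gas phase, at B3LYP-D3(BJ)/def2-SVP. For the bonds, by bond order is meant the Wiberg bond order in the IAO basis, by charge the IAO charge.

We keep two distances on the board, N6-C1 and O2-C9. Our opening look comes near the start of the stretch in which they change. 2% into the stretch of the path in which the bonds change, the electronic energy at B3LYP-D3(BJ)/def2-SVP in the gas phase stands at 4.7 kcal/mol above the minimum at the reactant end of the path; N6-C1 is 2.99 Å long (bond order 0.01), O2-C9 is 1.55 Å long (0.76).

Next we go to the top of the climb. How high is it? The calculation finds a barrier in electronic energy above the minimum at the reactant end of the path at B3LYP-D3(BJ)/def2-SVP in the gas phase that comes to 9.7 kcal/mol. Beside it we set a barrier in electronic energy above the minimum at the reactant end of the path at ωB97M-V/def2-TZVP//B3LYP-D3(BJ)/def2-SVP in the gas phase that comes to 15.2 kcal/mol. On the height, the blind forecast of 17.0 kcal/mol for the barrier in electronic energy above the minimum at the reactant end of the path at B3LYP-D3(BJ)/def2-SVP in the gas phase lies 7.3 kcal/mol over the calculated value.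

Where on the path does the saddle point stand? The transition state lies at 30% of the stretch of the path in which the bonds change. The blind forecast that the transition state would be early holds: judged by how far the bond changes have come, the transition state is early.

How do our two bonds share out the work? We mark on the board where each one passes the midpoint of its change. O2-C9 reaches half of its change at 26% of the stretch of the path in which the bonds change, and N6-C1 reaches half of its change at 69% of that stretch. And at the saddle point itself? At the transition state, N6-C1 is less advanced than O2-C9. Now the sequence. The blind forecast that O2-C9 would change before N6-C1 along the path holds: along the path N6-C1 lags behind O2-C9. The shape of the whole path comes next: the forecast that the path would run in one stage holds: along the path the bonds change in one stage.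

We now leave the saddle point and look at N6-C1 and O2-C9 once more, near the close of the stretch. 98% into the stretch of the path in which the bonds change, the electronic energy at B3LYP-D3(BJ)/def2-SVP in the gas phase stands at 19.7 kcal/mol below the minimum at the reactant end of the path; N6-C1 is 1.53 Å long (bond order 0.88), O2-C9 is 2.69 Å long (0.01). The point at 98% of that stretch is not the path's end: its energy stands 15.3 kcal/mol above the minimum at the product end of the path. The calculation gives a reaction energy in electronic energy between the minima at the two ends of the path at B3LYP-D3(BJ)/def2-SVP in the gas phase that comes to -35.0 kcal/mol. On the same geometries the more reliable ωB97M-V/def2-TZVP gives this step a reaction energy of -28.8 kcal/mol.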